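`C[C:9](O)([OH:7])[C:1](C)(C)[C:4]#N`

What does a methyl group on C9, in the place of a hydrogen, do to the step in which O7 passes from C9 to C4?

The two reactions are `C[C:9](O)([OH:7])[C:1](C)(C)[C:4]#N>>C[C:9](O)=[C:1](C)C.N#[C:4][OH:7]` for the methyl member and `C[C:1](C)([C:4]#N)[CH:9](O)[OH:7]>>C[C:1](C)=[CH:9]O.N#[C:4][OH:7]` for the hydrogen member. In each, the hydroxyl oxygen O7 leaves C9 and binds C4, the carbon of the cyano group, while C4 departs from C1 with its nitrogen still attached. O7-C4 forms, C1-C4 breaks, C9-O7 breaks, and C9-C1 rises to a double bond. The reacting atoms C9, O7, C4 and C1 form a ring of four atoms at the transition state. The two molecules share two methyl groups on C1 and a second hydroxyl group on C9. The one difference is the group on C9, and C9 is itself a reacting atom: it loses its bond to O7.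

The answer takes these questions in turn. How high is the barrier in each member? How far has each bond come at the transition state? What charge does C9 carry there, and where does each step end?

The barrier is the place to begin. Energies are given in electronic energy at ωB97M-V/def2-TZVP//B3LYP-D3(BJ)/def2-SVP in the gas phase, unless something else is named, and a barrier is counted from the minimum at the reactant end of the path. In the calculation, from the hydrogen member to the methyl member the barrier in electronic energy above the minimum at the reactant end of the path at ωB97M-V/def2-TZVP//B3LYP-D3(BJ)/def2-SVP in the gas phase goes down by 2.9 kcal/mol, from 79.5 kcal/mol to 76.6 kcal/mol.

Now the transition states, one member beside the other. The charges are IAO charges and the bond orders are of Wiberg's kind, in the IAO basis, at B3LYP-D3(BJ)/def2-SVP. The bond that C9 gives up is C9-O7, and the other bond that breaks is C1-C4. Which of the two has come further in each member? C9-O7 is further along than C1-C4 at the transition state of the methyl member, and C9-O7 is further along than C1-C4 at the transition state of the hydrogen member. Then O7-C4, the new bond at C4, set against the same C1-C4: O7-C4 is further along than C1-C4 at the transition state of the methyl member, and at the transition state of the hydrogen member, C1-C4 is less advanced than O7-C4.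

Where on the path does each saddle point stand? The transition state is central in both members. How do the two members compare in overall progress, in the charges on C4, C1 and O7, and in synchronicity? The two members are about the same in the mean share of their change in bond order that the three forming and breaking bonds have made, the charge on C4, the charge on C1, the charge on O7 and the synchronicity, all at the transition state.

C9 itself carries the varied group. What charge does it hold at the transition state? The charge on C9 at the transition state of the methyl member, 0.39 e, is more positive than that at the transition state of the hydrogen member, 0.24 e.

Where do the two steps end? The reaction energy in electronic energy between the minima at the two ends of the path at ωB97M-V/def2-TZVP//B3LYP-D3(BJ)/def2-SVP in the gas phase for the hydrogen member, 27.4 kcal/mol, and that for the methyl member, 28.0 kcal/mol, are about the same.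

A further pair of barriers can be set beside these. The calculation used for the geometries comes to a barrier for the methyl member of 70.6 kcal/mol in electronic energy above the minimum at the reactant end of the path at B3LYP-D3(BJ)/def2-SVP in the gas phase. Beside it stands a barrier for the hydrogen member of 73.6 kcal/mol in electronic energy above the minimum at the reactant end of the path at B3LYP-D3(BJ)/def2-SVP in the gas phase.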